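How do I read this step from its structures, and what correction belongs to its energy?

Look at the groups on and next to the reacting atoms in the drawing: `C[Si](C)(C)[C:10]1=[CH:3][C@@H:1]2[O:6][C:9](=O)[C@@:4]1(F)[CH:11]=[CH:8]2>>O=[C:9]=[O:6].C[Si](C)(C)[c:10]1[c:4](F)[cH:11][cH:8][cH:1][cH:3]1`.

The step drawn here, read from left to right, is a retro-Diels-Alder loss of carbon dioxide from the bicyclic adduct of a 2-pyrone and an alkyne.

The left side holds a single bicyclic molecule whose bridgeheads are C1 and C4. C4 carries a fluorine atom and C1 carries a hydrogen. C10, the ring carbon next to C4, carries the trimethylsilyl group. Between the bridgeheads runs a bridge of two atoms, O6 and C9, and C9 also has a carbonyl oxygen.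

The right side holds two molecules. One is carbon dioxide, made of C9, O6 and that carbonyl oxygen. The other is a benzene ring with the fluorine on C4 and the trimethylsilyl group on C10, two neighbouring ring carbons.

Two bonds break: C4-C9 and C1-O6. No bond forms between atoms that were apart on the left; what is new lies in bonds already present. O6-C9 rises to a double bond. C4-C11, C4-C10, C8-C1 and C1-C3 gain double-bond character as bonds of the benzene ring. C11-C8 and C10-C3, drawn double on the left, are ring bonds of that benzene on the right.

The two reaction energies told here are taken between the separate, relaxed molecules of the two sides, as the product side's energy less the reactant side's; throughout this class one molecule becomes two; the level is B3LYP-D3(BJ)/def2-SVP in the gas phase, for geometries and harmonic frequencies too. The correction of this step is -1.7 kcal/mol: its reaction energy is -49.0 kcal/mol in electronic energy and -50.7 kcal/mol with zero-point energy. Every vibration keeps some energy even at absolute zero, its zero-point energy; one molecule ends as two, so some vibrations have turned into free motion, and the product side holds less zero-point energy. Whatever the class, over 8,144 computed steps in which one molecule becomes two, the largest with 24 non-hydrogen atoms, the median correction is -3.8 kcal/mol, four in five from -5.0 kcal/mol to -2.4 kcal/mol; so a step of no known class is estimated by its electronic reaction energy less 3.8 kcal/mol, with 1.4 kcal/mol as the margin. Counting this class alone, 367 steps give a median correction of -2.1 kcal/mol, four in five between -2.4 kcal/mol and -1.6 kcal/mol; this step's own correction lies inside that range. On a further step of the class the estimate of the reaction energy with zero-point energy is its electronic reaction energy less 2.1 kcal/mol, give or take 0.5 kcal/mol, that range's farthest reach from its median; such a margin covers the correction alone and says nothing of how accurate either reaction energy is. On this step, by the count of molecules alone, -49.0 kcal/mol less 3.8 kcal/mol gives -52.8 kcal/mol, 2.1 kcal/mol from the computed -50.7 kcal/mol: outside the count's margin of 1.4 kcal/mol. With the class known, -49.0 kcal/mol less 2.1 kcal/mol comes to -51.1 kcal/mol, which leaves 0.4 kcal/mol to the computed -50.7 kcal/mol, inside the class's margin of 0.5 kcal/mol; of the two the class's rule lands nearer.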